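Groups on and next to the reacting atoms, straight off the drawing: `C[N+:6](=[CH2:9])[N-:4]C(=O)C(F)(F)F.N#CC[C:7]#[CH:2]>>C[N:6]1[CH2:9][C:7](CC#N)=[CH:2][N:4]1C(=O)C(F)(F)F`. As drawn, from left to right, this step is a 1,3-dipolar cycloaddition of an azomethine imine to an alkyne.

The azomethine imine is a chain of three atoms: C9, N6 and N4. C9 is a methylene end with two hydrogens and a double bond to N6. N6 carries a methyl group and the formal positive charge. N4 carries the formal negative charge, has a single bond to N6, and bears an acyl group whose carbonyl carbon is joined to a trifluoromethyl group. The alkyne has its triple bond between C7 and C2. C2 is the terminal carbon, with one hydrogen. C7 is the internal carbon, and a methylene group links it to a cyano group. Two bonds form: C9-C7 joins the methylene end to the substituted alkyne carbon, and N4-C2 joins the acylated nitrogen to the terminal carbon. C9-N6 drops to a single bond. C7-C2 drops to a double bond. The drawn product is a five-membered ring of N6, C9, C7, C2 and N4, its two nitrogens adjacent and free of formal charge.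

Barriers are told in electronic energy, at B3LYP-D3(BJ)/def2-SVP; barriers are heights above the separated molecules; a solvent model enters by single points alone, on the geometries optimised in the gas phase. This step's barrier stands at 10.6 kcal/mol in a conductor-like polarizable continuum model of acetonitrile and at 10.0 kcal/mol in the SMD (solvation model based on density) continuum model of acetonitrile: the change of model shifts the barrier by -0.6 kcal/mol. Among the steps counted for the class, 207 in all, eight of ten shifts lie from -1.3 kcal/mol to -0.3 kcal/mol, around a median of -0.7 kcal/mol; this step belongs to those counted and lies within that span. With a further step of the class in view, take 0.7 kcal/mol off the value in the conductor-like model of acetonitrile, and the result estimates that step's barrier in the SMD model of acetonitrile; that estimate has a margin of 0.6 kcal/mol (so far does the span reach from its median); that margin is on the change of model alone; more than half of the median shift is margin here (0.6 kcal/mol of 0.7 kcal/mol): the direction carries to a further step, the size much less so. Carried out on this step, the rule gives 10.6 kcal/mol less 0.7 kcal/mol, that is 9.9 kcal/mol; in the SMD model of acetonitrile the calculation finds 10.0 kcal/mol, a distance of 0.1 kcal/mol, inside the margin; without the 0.7 kcal/mol of the rule the gap is 0.6 kcal/mol.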